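What are the named atoms of the first reaction, `CC[N@@H+:7]([O-:11])[C:1](N)=O>>CC[NH:7][O:11][C:1](N)=O`? In the starting molecule `CC[N@@H+:7]([O-:11])[C:1](N)=O` N7 is a nitrogen with a formal positive charge and four neighbours: an ethyl group, a hydrogen, the oxygen O11 and the carbon C1. O11 is bonded to N7 alone and carries the formal negative charge. C1 is a carbonyl carbon: it holds a doubly bonded oxygen and an amino group besides its link to N7.

What are the named atoms of the second reaction, `[H]/[O+:4]=[C-:3]/[CH:10](C)CO>>C/[C:10](CO)=[CH:3]/[OH:4]`? In `[H]/[O+:4]=[C-:3]/[CH:10](C)CO` C3 is a carbon drawn with a formal negative charge and two neighbours, O4 and C10. O4 is an oxygen drawn with a formal positive charge, doubly bonded to C3 and bearing a hydrogen of its own. C10 is a saturated carbon with a methyl group, a hydroxymethyl group, the carbon C3 and the hydrogen H10. H10 is bonded to C10 alone.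

Which bonds change in the first reaction? N7-C1 breaks, and C1-O11 forms. The carbonyl carbon, with its amino group and its doubly bonded oxygen still on it, leaves the nitrogen and ends on the oxygen next to it. The nitrogen-oxygen bond is drawn on both sides of the arrow. In the product `CC[NH:7][O:11][C:1](N)=O` O11 stands between N7 and C1, N7 keeps its ethyl group and its hydrogen, and the formal charges are gone.

Which bonds change in the second reaction? C10-H10 breaks, and C3-H10 forms. The hydrogen passes from the saturated carbon to the charged carbon beside it. Two other bonds change their drawn order: C3-O4 drops to a single bond, and C10-C3 rises to a double bond. In the product `C/[C:10](CO)=[CH:3]/[OH:4]` C3 bears the former H10 and a hydroxyl group whose oxygen is O4, C10 keeps its methyl and hydroxymethyl groups, and the formal charges are gone. Three of the four named atoms form a ring at the transition state, and a bond that changes lies outside that ring.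

Where are the two alike, read off the drawings? In each, something bonded to one atom ends on the atom next door, and the bond between these two neighbours persists. In the first reaction the neighbours are N7 and O11, and the traveller is C1 with its groups. In the second reaction the neighbours are C10 and C3, and the traveller is H10. Each starting molecule is drawn with one positive and one negative formal charge on adjacent atoms, and each product is drawn uncharged throughout.

Where do the drawings part? The first reaction's named atoms are a nitrogen, an oxygen and a carbon; the second reaction's are two carbons, an oxygen and a hydrogen. In the first reaction every bond that stays is drawn with the same order on both sides of the arrow. In the second reaction a double bond moves from one side of C3 to the other. The first reaction starts with a stereocentre marked at N7, a mark that the product's drawing lacks. The second reaction ends with a double bond of marked geometry.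

On which point do the two differ in how they are counted, and in what are they alike? One or more of the bonds that form or break in the second reaction end at a hydrogen atom, in the first reaction none does; both start from one molecule and end as one. The drawings have shown other differences besides.

How high is each barrier, and from where is it counted? Each barrier is counted from the minimum at the reactant end of the path; all stand at ωB97M-V/def2-TZVP on geometries from B3LYP-D3(BJ)/def2-SVP in the gas phase. Temperature 298.15 K; zero-point and thermal terms from the frequencies at B3LYP-D3(BJ)/def2-SVP. The barrier of the first reaction, kind by kind, in kcal/mol: 18.8 (electronic energy), 18.3 (with zero-point energy), 18.1 (enthalpy), 18.5 (free energy, harmonic, 1 atm), 18.4 (free energy, low modes after Grimme, 1 M). For the second reaction, in kcal/mol: 17.9 in electronic energy, 15.5 with zero-point energy, 15.3 as an enthalpy, 15.9 as a free energy (harmonic, 1 atm), 15.9 as a free energy (low modes after Grimme, 1 M).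

What does the zero-point energy do to each barrier? According to the calculation, adding zero-point energy moves the second reaction's barrier by -2.4 kcal/mol and the first reaction's by -0.5 kcal/mol: the second reaction's step is the lower by 1.9 kcal/mol.

What comes with the step from enthalpy to free energy? Going from enthalpy to free energy (harmonic, 1 atm) moves the first reaction's barrier by +0.4 kcal/mol and the second's by +0.6 kcal/mol: about the same step in both.

Where do the two zero-point steps stand among other computed reactions of their kinds? For the shift of the carbonyl carbon, -0.5 kcal/mol is the first reaction's zero-point step; the 4,051 computed reactions from one molecule with no hydrogen among the atoms whose bonds form or break have a median of -1.8 kcal/mol, with the first tenth at -3.3 kcal/mol and the last at -0.8 kcal/mol: it lies above the last. For the shift of the hydrogen, -2.4 kcal/mol is the second reaction's zero-point step; the 2,900 computed reactions from one molecule with a hydrogen among the atoms whose bonds form or break have a median of -3.7 kcal/mol, with the first tenth at -5.5 kcal/mol and the last at -2.6 kcal/mol: it lies above the last.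

What does the change of standard state do? From 1 atm to 1 M neither free-energy barrier moves: in each reaction one species becomes one saddle point.

How do the two barriers stand to each other at the two ends of the sequence? In the calculation, the two barriers, within 1.0 kcal/mol of each other in electronic energy, lie 2.5 kcal/mol apart in free energy (low modes after Grimme, 1 M), the first reaction's the higher.

Is this pair like other pairs of its kind? As in 81 of 100 pairs of this kind, the reaction with a hydrogen among the atoms whose bonds form or break has the lower zero-point step.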